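`CC(=O)[CH:3]=[N+:5]=[N-:9].CC[C:6]#[C:1]C>>CC[C:6]1=[C:1](C)[C@H:3](C(C)=O)[N:5]=[N:9]1`

`CC(=O)[CH:3]=[N+:5]=[N-:9].C[C:1]#[C:6]C(F)(F)F>>CC(=O)[C@H:3]1[N:5]=[N:9][C:6](C(F)(F)F)=[C:1]1C`

Read from left to right, both reactions drawn here are of one class: each is a 1,3-dipolar cycloaddition of a diazo compound to an alkyne.

The same diazo compound goes into both reactions: diazoacetone, with an acetyl group and one hydrogen on C3, and the chain C3, N5, N9 carrying a formal plus charge on N5 and a formal minus charge on N9. The alkyne partner in each case has the triple bond C1-C6, with a methyl group on C1. In the ethyl member and the trifluoromethyl member, two bonds form: C3-C1 and N9-C6. Nothing comes apart as drawn. C3-N5 drops to a single bond, and the triple bond C1-C6 becomes a double bond. The one group that changes stands on C6: ethyl in the ethyl member, trifluoromethyl in the trifluoromethyl member. C6 is itself a reacting atom, the carbon that takes the new bond to N9, and the changed group is attached directly to it. Each product is a five-membered ring of C3, C1, C6, N9 and N5, with double bonds between C1 and C6 and between N5 and N9. In that ring, C3 holds the hydrogen and the acetyl group.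

The barriers are given in electronic energy, in the gas phase; the geometries come from B3LYP-D3(BJ)/def2-SVP for both levels; the two barriers have the same kind of zero: the separated molecules; which barrier is the lower is said only for gaps over 1.0 kcal/mol.

At B3LYP-D3(BJ)/def2-SVP the barrier is 16.1 kcal/mol for the ethyl member and 13.0 kcal/mol for the trifluoromethyl member; between the two lies a gap of 3.1 kcal/mol, the trifluoromethyl member being the lower.

The barriers at ωB97M-V/def2-TZVP are 20.2 kcal/mol for the ethyl member and 16.5 kcal/mol for the trifluoromethyl member, a gap of 3.7 kcal/mol with the trifluoromethyl member as the lower.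

With the change of level the ethyl member's barrier moves by +4.1 kcal/mol and the trifluoromethyl member's by +3.5 kcal/mol: the gap (the trifluoromethyl member's barrier less the ethyl member's) goes from -3.1 kcal/mol to -3.7 kcal/mol and so moves by 0.6 kcal/mol.

Over 407 counted pairs, made of 380 reactions of this class, 3.6 kcal/mol is the median size of a barrier's move and 0.4 kcal/mol that of a gap's; eight of ten gaps move by 1.1 kcal/mol or less; the order that is called at B3LYP-D3(BJ)/def2-SVP, in 282 pairs, stands at ωB97M-V/def2-TZVP in 258, is turned round in 5 and is too close to call in 19; the count takes in this pair too.

Where a further pair of the class comes in, take the gap at B3LYP-D3(BJ)/def2-SVP as the estimate of the gap at ωB97M-V/def2-TZVP, usually to within 1.1 kcal/mol; a single barrier is another matter: its median move, 3.6 kcal/mol, is at least twice the gap's, 0.4 kcal/mol; these numbers are on the change of level alone, not on how true either level is.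

Worked on this pair: a move of 0.6 kcal/mol, within the allowance of 1.1 kcal/mol; and the order stands: the lower barrier is the trifluoromethyl member's at B3LYP-D3(BJ)/def2-SVP and at ωB97M-V/def2-TZVP.

How often such an estimate holds was counted on some computed cases of the class; for further cases it may hold less often.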